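Read from the left, `CS[C:1](=[S:3])[O:4][CH2:9][CH2:5]c1cccc(F)c1>>CS[C:1]([SH:3])=[O:4].Fc1cccc([CH:5]=[CH2:9])c1` has a thiocarbonyl carbon, C1, that bears a methylthio group, the thione sulfur S3 and the oxygen O4, and a chain of two carbons that runs from O4 to a phenyl ring with fluorine at a meta position. The step drawn here, read from left to right, is a Chugaev elimination.

The starting material is `CS[C:1](=[S:3])[O:4][CH2:9][CH2:5]c1cccc(F)c1`, a neutral molecule with no formal charges as drawn. O4 links C1 to the methylene carbon C9. C9 is joined to C5, the benzylic carbon, which holds the aryl ring and two hydrogens. One of those two hydrogens is H5. The thione sulfur S3 and H5 are the two ends of the change: the new bond H5-S3 forms between them, and the C5-H5 bond breaks. Two bonds break in this step, C5-H5 and C9-O4, and H5-S3 is the one bond that forms. The C5-C9 bond rises to a double bond. The O4-C1 bond rises to a double bond as well, and the C1-S3 bond drops to a single bond. At the saddle point the reacting atoms H5, S3, C1, O4, C9 and C5 form a ring of six atoms. The methylthio group and the fluorine stand outside that ring.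

Two molecules come out. In `CS[C:1](=[O:4])[SH:3]`, C1 now bears a carbonyl oxygen, and S3 carries the former H5 as a thiol sulfur. In `[CH2:9]=[CH:5]c1cccc(F)c1`, C5 and C9 make up a new vinyl group on the fluorinated ring.

Gas phase, electronic energies, barriers from the reactant at its lowest located minimum; the geometries come from B3LYP-D3(BJ)/def2-SVP. This step's barrier is 40.3 kcal/mol at B3LYP/def2-SVP and 38.5 kcal/mol at B3LYP-D3(BJ)/def2-SVP: it moves by -1.8 kcal/mol. Over 94 steps of the class, computed alike, that change has a median of -0.5 kcal/mol; its middle eight tenths run from -1.6 kcal/mol to +0.8 kcal/mol: this step lies under the lower end of that span. Between B3LYP/def2-SVP and B3LYP-D3(BJ)/def2-SVP the class's median move is small, -0.5 kcal/mol: on a next step of this class computed alike it is the allowance that counts: 1.3 kcal/mol around the barrier at B3LYP/def2-SVP with the median added, as in eight of ten or more of these steps. On this step itself 40.3 kcal/mol with the median added gives 39.8 kcal/mol, 1.3 kcal/mol from the 38.5 kcal/mol at B3LYP-D3(BJ)/def2-SVP: within that allowance; the allowance is the longer of the span's two sides, so a step beyond the span's nearer end can still lie within the allowance; without the median added the miss is 1.8 kcal/mol; this step is one of the 94 steps counted.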